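`C[O:6][C:5](=O)/[CH:9]=[N:8]/O`

Let us start with the ring in which the bonds change. At the saddle point the reacting atoms C5, O6, C9 and N8 form a ring of four atoms, and everything that happens in this step happens inside it. Here is the whole step with its labels: `C[O:6][C:5](=O)/[CH:9]=[N:8]/O>>C[O:6][CH:9]1[N:8](O)[C:5]1=O`.

Read the reactant `C[O:6][C:5](=O)/[CH:9]=[N:8]/O` with me. C5 is the carbonyl carbon of the ester group and it carries the methoxy oxygen O6. C5 is also joined to C9, and C9 is doubly bonded to N8, which bears a hydroxyl group. Now read the product `C[O:6][CH:9]1[N:8](O)[C:5]1=O`. What has moved? The methoxy group has: O6 now stands on C9. So C5-O6 breaks and C9-O6 forms. What else is new? C5-N8 forms, and with C5 and C9 joined all along, that gives the drawn product a ring of three atoms, C5, C9 and N8. The bond C9-N8 drops to a single bond.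

That is all the structures tell you. How high is the barrier of such a step? And how does the number depend on the level at which you ask for it? You need a convention for that: barriers are counted from the minimum at the reactant end of the path; unless something else is named they are given in electronic energy, in the gas phase, at B3LYP-D3(BJ)/def2-SVP. The saddle point and the minima on both sides of it were optimised at B3LYP-D3(BJ)/def2-SVP; every other level named below is a single point on those geometries.

Begin with the geometry's own level, where the calculation finds a barrier of 81.6 kcal/mol in electronic energy above the minimum at the reactant end of the path at B3LYP-D3(BJ)/def2-SVP in the gas phase. Where does the path end? The product side lies at a 40.5 kcal/mol reaction energy in electronic energy between the minima at the two ends of the path at B3LYP-D3(BJ)/def2-SVP in the gas phase.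

Now turn to the next level. You then get a barrier of 81.2 kcal/mol in electronic energy above the minimum at the reactant end of the path at B3LYP/def2-SVP//B3LYP-D3(BJ)/def2-SVP in the gas phase. The reaction energy comes out as a 39.9 kcal/mol reaction energy in electronic energy between the minima at the two ends of the path at B3LYP/def2-SVP//B3LYP-D3(BJ)/def2-SVP in the gas phase. What separates the two barriers that you have met? Here, at B3LYP-D3(BJ)/def2-SVP, in electronic energy, the D3(BJ) dispersion term moves the barrier, counted from the minimum at the reactant end of the path, by 0.4 kcal/mol, which counts as about the same.

The remaining level has another functional and another basis set. On the same geometries it yields a barrier of 83.8 kcal/mol in electronic energy above the minimum at the reactant end of the path at M06-2X/def2-TZVP//B3LYP-D3(BJ)/def2-SVP in the gas phase. For the two ends of the path it returns a 38.0 kcal/mol reaction energy in electronic energy between the minima at the two ends of the path at M06-2X/def2-TZVP//B3LYP-D3(BJ)/def2-SVP in the gas phase. And the shift against the geometry's own level? In this case, going from B3LYP-D3(BJ)/def2-SVP to M06-2X/def2-TZVP//B3LYP-D3(BJ)/def2-SVP, in electronic energy in the gas phase, raises the barrier, counted from the minimum at the reactant end of the path, by 2.1 kcal/mol.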